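Which bonds have to be made and broken in `C[C@:6]1(c2ccc(C#N)cc2)[CH:8]=[CH:5][CH2:3][S:9]1(=O)=O>>C/[C:6](c1ccc(C#N)cc1)=[CH:8]/[CH:5]=[CH2:3].O=[S:9]=O`? Two bonds break, C6-S9 and C3-S9, and both of them end at the same atom, S9. Look for a new bond between atoms that stood apart and you find none: what the carbons gain comes from changes in the order of bonds they already have.

As drawn, from left to right, this step is a cheletropic loss of sulfur dioxide from a 3-sulfolene to a diene.

Now take the molecules one at a time. What is the reactant, `C[C@:6]1(c2ccc(C#N)cc2)[CH:8]=[CH:5][CH2:3][S:9]1(=O)=O`? It is a five-membered ring of four carbons and one sulfur. The sulfur, S9, carries two doubly bonded oxygens and stands between C6 and C3. C8 and C5 are joined by the one carbon-carbon double bond of the ring.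

What sits on each ring carbon? C6 is bonded to S9 and C8, and it carries a methyl group and a phenyl ring with a cyano group para to the point of attachment. C6 has no hydrogen, and it is a stereocentre as drawn. C3 is a methylene group between S9 and C5, with nothing on it but its two hydrogens. C8 and C5 carry one hydrogen each. You can see that the two carbons bonded to sulfur are different: the methyl group and the cyanophenyl group stand on C6, and C3 has no group at all.

What comes out? S9 leaves with its two oxygens as `O=[S:9]=O`. The four ring carbons stay joined in one chain, the diene `[CH2:3]=[CH:5]/[CH:8]=[C:6](/C)c1ccc(C#N)cc1`. Walk along that chain from C6 to C3. C6-C8 rises to a double bond, C8-C5 drops to a single bond, and C5-C3 rises to a double bond. C3 is now a methylene end of the diene. C6 is the other end, and it keeps its methyl group and its cyanophenyl group. Does any hydrogen move? None does: every hydrogen stays on its carbon. All the changes sit on five atoms, S9, C6, C8, C5 and C3.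

Energies are electronic, at B3LYP-D3(BJ)/def2-SVP in the gas phase, counted from the minimum at the reactant end of the path; how far a bond has come means the share made of its change in Wiberg bond order between the path's two ends. 17.9 kcal/mol is the barrier, -1.3 kcal/mol the reaction energy. The saddle point has C6-S9 at 2.47 Å (bond order 0.25) and C3-S9 at 2.25 Å (bond order 0.37). On the mean the two breaking bonds have come 58% of their way at the saddle point; the 408 steps of its class computed alike show a median of 54%, eight of ten between 50% and 58%: this step lies at the upper edge of that span, within a point of its end. Halved at the median of their reaction energies, +1.1 kcal/mol, these steps show a median of 54% at the saddle points of the half with the lower reaction energies and of 55% in the other half: within a point of each other: in this class the two halves do not part; this step is of the half with the lower reaction energies. Its class beside two others computed alike, in the order of their median reaction energies; each gives that median and the median of how far the bonds have come at the saddle points: a 1,3-dipolar cycloaddition of an azimine to an alkyne, 158 steps: -51.5 kcal/mol, 30%; a [2+2] cycloaddition of two ketenes to a 4-alkylidene beta-lactone (the diketene type), 251 steps: -30.8 kcal/mol, 33%; this step's class, 408 steps: +1.1 kcal/mol, 54%. In this step's class the bonds have come within 4 points of the class's median in eight of ten or more of the steps: so much to allow for on a next step of the class. On the same geometries the more reliable ωB97M-V/def2-TZVP gives this step a barrier of 32.0 kcal/mol and a reaction energy of +10.2 kcal/mol. In electronic energy the step is therefore uphill, not downhill. At ωB97M-V/def2-TZVP the median reaction energy for this step's class would be about +14 kcal/mol in place of +1.1 kcal/mol.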